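In `c1ccc(O[C:6]([S:7][CH2:4][CH:9]=[CH2:5])=[CH2:3])cc1>>c1ccc(O[C:6](=[S:7])[CH2:3][CH2:5][CH:9]=[CH2:4])cc1`, C3-C5 forms and S7-C4 breaks. One new bond and one lost bond are all that change in the connectivity: the drawn product holds the same atoms, joined differently at these two places.

What carries these bonds in the starting structure? C6 bears three partners: the phenoxy oxygen, S7, and C3, a methylene end doubly bonded to C6. S7 links C6 to C4, and C4 is a methylene carbon joined to C9, which holds a double bond to the methylene end C5.

Where do the two ends of the new bond lie? Walk along the chain from C3 through C6, S7, C4 and C9 and you reach C5, six atoms in all. C3 and C5 are the two ends of that chain, so joining them links the termini of two double bonds. S7-C4 is the middle bond of the same chain, and it breaks in this step.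

What must the remaining bonds of the chain do? C3 and C5 each take a new single bond, and C4 and S7 each lose one, so the double bonds cannot stay where they are. C6-S7 rises to a double bond while C3-C6 drops to a single bond. On the other side, C4-C9 rises to a double bond and C9-C5 drops to a single bond.

What does the product look like? C6 keeps the phenoxy oxygen and now holds S7 by a double bond, and C3 is a methylene carbon between C6 and C5. C5 is a methylene too, bonded to C9, and C4 is the methylene end of a terminal double bond to C9.

What stays out of the change? The phenyl ring of six carbons and its oxygen are drawn alike on both sides, and neither drawn structure bears a formal charge.

What shape do the reacting atoms take on the way? At the saddle point C3, C6, S7, C4, C9 and C5 form a ring of six atoms, a boat.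

How high is the barrier to this saddle point?

Energies are electronic, at B3LYP-D3(BJ)/def2-SVP; the barrier is counted from the minimum at the reactant end of the path; each number in a solvent rests on single points at the gas-phase geometries and is set against the gas phase; 0.5 kcal/mol or less counts as about the same.

The calculation finds a barrier of 20.0 kcal/mol in the gas phase.

In acetonitrile the conductor-like model lowers the barrier by 1.1 kcal/mol and SMD lowers it by 1.3 kcal/mol.

In toluene the conductor-like model lowers the barrier by 0.5 kcal/mol and SMD lowers it by 0.8 kcal/mol: the first counts as about the same as in the gas phase.

Of the two solvents in the conductor-like model, acetonitrile gives the lower barrier, by 0.6 kcal/mol.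

The charges are IAO charges.

The labelled atoms as drawn are the five carbons C3, C4, C5, C6 and C9 and the sulfur S7; at them C3-C5 forms, S7-C4 breaks, C6-S7 rises to a double bond, C4-C9 rises to a double bond, C3-C6 drops to a single bond and C9-C5 drops to a single bond.

Signs aside, the labelled atoms bear 0.14 e less charge at the transition state than at the reactant end of the path.

In every 100 of the 7,221 steps computed alike whose labelled atoms bear over 0.10 e less charge, signs aside, at the transition state, acetonitrile in the conductor-like model lowers the barrier in 31, raises it in 32 and leaves it about the same in 37: this step belongs to the 31 with the lower barrier; in SMD acetonitrile lowers this step's barrier.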